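The case begins with this structure: `COC(=O)C1=C(C)N=C(C)/C(=C(/O)OC)N1c1cccc(N/C(S)=N/CC[CH2:2][N:3]2[CH2:6][CH2:1][CH:4]([C:7](C)(C)C)[CH2:5][CH2:8]2)c1` At the far end stands a methyl ester on a dihydropyrazine ring, whose carbons also carry methyl groups and an exocyclic carbon bearing hydroxy and methoxy groups. The nitrogen beside that exocyclic position holds a benzene ring. From the meta position of the benzene ring, an amino nitrogen leads to a carbon bearing a thiol group, and this carbon is doubly bonded to a further nitrogen. A propyl chain runs on from there and ends at C2, which is bonded to N3 of a saturated ring. The source of both energies and geometries is OrbMol v2 (a neural network potential). That ring runs from N3 through C6, C1, C4, C5 and C8 and back to N3. At C4 it carries C7, the centre of a tert-butyl group. What happens here is a piperidine ring moving out of its chair. The moving stretch is C8-C5-C4-C1-C6-N3, which takes in every ring atom, and the substituents ride on it at its middle and at its end.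

The drawing leaves several matters open. Do C7 and C2 point axial or equatorial in the starting chair? What shape does the ring take at the second minimum? How far does the ring pucker along the way, and how does the geometry at N3 respond? What does the passage cost?

The chair is the one in which C7 on C4 is equatorial and C2 on N3 is equatorial. A chair lies at the start and a twist-boat at the end. The ring's puckering amplitude reads 0.57 Å at the saddle, against 0.58 Å in the chair and 0.76 Å in the twist-boat. The angle sum at N3 goes from about 335° in the chair to 343° in the transition structure and to about 340° in the twist-boat. The potential imitates ωB97M-V/def2-TZVPD. The energies belong to the same path, traced from the chair to the twist-boat. Counting starts at the starting minimum, with gas-phase electronic energy. The path crosses a saddle point 11.9 kcal/mol above the start. The path was traced from one starting conformer. The second minimum sits 6.5 kcal/mol above the first, and the twist-boat faces a return barrier of 5.4 kcal/mol. Other ways out of this chair, and the other chair, were not computed.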